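The bonds to be made and broken can be read from the labelled reaction `CC(=O)[C:4]#[N+:9][O-:8].c1ccc([C:7]#[CH:3])nc1>>CC(=O)[c:4]1[n:9][o:8][cH:3][c:7]1-c1ccccn1`. The step drawn here, read from left to right, is a 1,3-dipolar cycloaddition of a nitrile oxide to an alkyne. Two bonds have to be made, C4-C7 and O8-C3, and none of the drawn connections between the reacting atoms is severed. The nitrile oxide `CC(=O)[C:4]#[N+:9][O-:8]` contains a chain of three atoms, C4, N9 and O8, with a triple bond C4-N9 and a single bond N9-O8. N9 carries a formal positive charge and O8 a formal negative charge, and the molecule as a whole is neutral. C4 bears an acetyl group, a carbonyl carbon that also holds a methyl group. The alkyne `[CH:3]#[C:7]c1ccccn1` has its triple bond C7-C3 at the end of the molecule. C3 is the terminal carbon and bears one hydrogen. C7 bears a pyridine ring, attached through the ring carbon next to the ring nitrogen. The drawn pairing of the reacting atoms joins C4 to C7, the alkyne carbon with the pyridine ring, and O8 to C3, the alkyne carbon with the hydrogen. At the transition state the reacting atoms C4, N9, O8, C3 and C7 form a ring of five atoms. The product `CC(=O)[c:4]1[n:9][o:8][cH:3][c:7]1-c1ccccn1` is an isoxazole: C4-C7 and O8-C3 close a new five-membered ring in which nitrogen and oxygen are neighbours, and N9 and O8 carry no formal charge. Written with localised bonds, this ring has C4-N9 and C7-C3 as double bonds. C4 now bears the acetyl group, C7 the pyridine ring and C3 its hydrogen. In this class two molecules meet at the saddle point; level, geometries and harmonic frequencies: B3LYP-D3(BJ)/def2-SVP, gas phase; both barriers count from the separated molecules. Zero-point energy is what a molecule's vibrations keep at absolute zero; a barrier takes in its change from starting point to saddle point. This reaction's barrier: 8.6 kcal/mol in electronic energy, 9.1 kcal/mol with zero-point energy; the correction is +0.5 kcal/mol. In the 118 reactions counted for this class the median correction is +0.6 kcal/mol, four in five from +0.3 kcal/mol to +1.0 kcal/mol. For a further reaction of the class: its electronic barrier plus 0.6 kcal/mol, margin 0.4 kcal/mol: enough in at least four of five counted reactions. Here: 8.6 kcal/mol plus 0.6 kcal/mol makes 9.2 kcal/mol, against 9.1 kcal/mol computed: 0.1 kcal/mol apart, inside the margin.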